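Let us start with what the forecaster had on the board and what it lacked. It had the two drawn structures, the bonds that change, the method and the medium. It had no energy, no optimised geometry and no frequency. Here are the structures: partner A is `C[O-:4]`, which bears O4, and partner B is `COC[C@H]1[CH2:6][O:3]1`, which bears O3 and C6. Partner A is a small anion with its formal negative charge on O4. Partner B has a three-membered ring made of O3, C6 and a carbon that carries a methoxymethyl group. C6 itself is a methylene carbon. In the step O4-C6 forms and C6-O3 breaks, so the ring opens and the formal negative charge ends on O3, as drawn in `COCC([O-])COC`.

Now the forecast. The forecaster reasoned that a strong anionic nucleophile and a ring that relaxes on opening should both help the step along. It also argued that the departing group would be an alkoxide, and that the methanol continuum should stabilise the concentrated charge of the free anion better than the spread-out charge at the saddle point. From this balance the forecaster expected a barrier of middling height. On geometry, the forecaster pictured the new bond as still long at the transition state. It thought that the ring bond would have stretched only somewhat, since O3 would stay tied to the neighbouring carbon and should not need to move away much. The forecaster assumed that the substituent on that neighbouring carbon would delay the breaking of the ring bond a little, and it concluded that the transition state should be central.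

We turn to the optimised saddle point, geometry before anything else. The stationary point carries a single imaginary frequency of 563i cm-1, and the path has a single stage. Along the line of attack we find an angle O4-C6-O3 of 164° at the transition state. For the bond being made, the calculation gives O4-C6 measuring 2.15 Å at the transition state, on its way to O4-C6 measuring 1.43 Å at the product end of the path. On that distance, the blind forecast of 2.05 Å for O4-C6 at the transition state came out 0.10 Å too short, which counts as a hit. The ring bond starts with C6-O3 measuring 1.44 Å at the reactant end of the path, and the saddle point has C6-O3 measuring 1.76 Å at the transition state. The forecast of 1.85 Å for C6-O3 came out 0.09 Å too long, which counts as a hit.

Next we ask where the charge sits, and for that we need a convention: the charges are IAO charges and the bond orders are of Wiberg's kind, in the IAO basis, at B3LYP-D3(BJ)/ma-def2-SVP (with p functions on hydrogen). The nucleophilic oxygen begins as O4 with a charge of -1.00 e at the reactant end of the path and appears at the saddle point as O4 with a charge of -0.80 e at the transition state. The ring oxygen begins as O3 with a charge of -0.47 e at the reactant end of the path and then stands as O3 with a charge of -0.69 e at the transition state. Counted over whole molecules, partner A has given up 0.25 e of charge at the transition state.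

How far have the bonds come? In bond orders we read an O4-C6 bond order of 0.27 at the transition state and a C6-O3 bond order of 0.59. Expressed as progress, O4-C6 stands at 28% of its change in bond order, and C6-O3 stands at 39% of its change in bond order. Averaged, the two forming and breaking bonds have made 34% of their change in bond order on average. As to the place of the saddle point along the path, the blind forecast that the transition state would be central does not hold: this is an early transition state.

The energies remain, and we fix the bookkeeping once: energies are given in electronic energy at PBE0-D3(BJ)/def2-TZVP//B3LYP-D3(BJ)/ma-def2-SVP (with p functions on hydrogen) in a conductor-like polarizable continuum model of methanol, unless something else is named, and a barrier is counted from the complex of the two partners; the geometries were optimised in that medium too. Between the ends of the path the computed result is a -25.6 kcal/mol reaction energy in electronic energy between the minima at the two ends of the path at PBE0-D3(BJ)/def2-TZVP//B3LYP-D3(BJ)/ma-def2-SVP (with p functions on hydrogen) in a conductor-like polarizable continuum model of methanol. The climb to the saddle point comes out as a 12.0 kcal/mol barrier in electronic energy above the complex of the two partners at PBE0-D3(BJ)/def2-TZVP//B3LYP-D3(BJ)/ma-def2-SVP (with p functions on hydrogen) in a conductor-like polarizable continuum model of methanol. For this height, the blind forecast of 18.0 kcal/mol for the barrier in electronic energy above the complex of the two partners at PBE0-D3(BJ)/def2-TZVP//B3LYP-D3(BJ)/ma-def2-SVP (with p functions on hydrogen) in a conductor-like polarizable continuum model of methanol came out 6.0 kcal/mol too high.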